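`Brc1ccc[n:6][c:2]1[N:9]=[N+:5]=[N-:7]`

One bond has to be made, N6-N7, in `Brc1ccc[n:6][c:2]1[N:9]=[N+:5]=[N-:7]>>Brc1ccc[n:6]2[n:7][n:5][n:9][c:2]12`. Nothing has to be broken outright. C2-N9 and N5-N7 are on my list too. The charges are IAO charges and the bond orders are of Wiberg's kind, in the IAO basis. C2-N9 gains order. N5-N7 loses order. That is my list of changes.

Now I read the reactant, `[N-:7]=[N+:5]=[N:9][c:2]1[n:6]cccc1Br`. The ring is a pyridine, with N6 as its nitrogen. C2 stands next to N6 and carries the azide group. The chain runs N9, N5, N7. N9 is bonded to C2. N5 is the middle atom and has a drawn positive charge. N7 is the terminal atom and has a drawn negative charge. The other ring neighbour of C2 bears bromine, and that carbon-bromine bond stays as drawn.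

Now the product, `Brc1ccc[n:6]2[n:7][n:5][n:9][c:2]12`. N7 is bonded to N6, so the end of the chain is tied to the ring. N7 has one bonded neighbour in the reactant and two in the product. N6 has two bonds in the reactant and three in the product. The drawn product has a new five-membered ring beside the six-membered one, and it carries no formal charges.

The step drawn here, read from left to right, is an azide-tetrazole ring closure.

I write down what is open. How high is the barrier? Where on the path does the transition state lie? How far has the new bond come by then? Does the path have one stage or several? And where does the product end lie in energy against the reactant end?

I need an energy scale for this, so I fix it now: what follows is electronic energy at B3LYP-D3(BJ)/def2-SVP in the gas phase wherever nothing else is named, with each barrier counted from the minimum at the reactant end of the path.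

I begin the walk at the gap between N6 and N7. At 2% of the stretch of the path in which the bonds change the electronic energy at B3LYP-D3(BJ)/def2-SVP in the gas phase is 14.3 kcal/mol above the minimum at the reactant end of the path, with N6-N7 at 2.44 Å (bond order 0.09).

Next, the top of the climb: where does it lie? The transition state lies at 48% of the stretch of the path in which the bonds change. The climb to that saddle point comes out as a barrier in electronic energy above the minimum at the reactant end of the path at B3LYP-D3(BJ)/def2-SVP in the gas phase that comes to 21.0 kcal/mol. Right beside that comes a barrier in electronic energy above the minimum at the reactant end of the path at ωB97M-V/def2-TZVP//B3LYP-D3(BJ)/def2-SVP in the gas phase that comes to 20.4 kcal/mol. I want to place that saddle point by the bonds. Judged by how far the bond changes have come, the transition state is early.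

How far along the stretch is the new bond midway in its change? N6-N7 is half changed at 60% of the stretch of the path in which the bonds change.

Is there a second stage to reckon with? The path has a single stage.

I go on past the top and return to N6 and N7. At 74% of the stretch of the path in which the bonds change the electronic energy at B3LYP-D3(BJ)/def2-SVP in the gas phase is 16.7 kcal/mol above the minimum at the reactant end of the path, with N6-N7 at 1.69 Å (bond order 0.79). The point at 74% of that stretch is not the path's end: its energy stands 14.5 kcal/mol above the minimum at the product end of the path. The whole step carries a 2.2 kcal/mol reaction energy in electronic energy between the minima at the two ends of the path at B3LYP-D3(BJ)/def2-SVP in the gas phase. On the same geometries the more reliable ωB97M-V/def2-TZVP gives this step a reaction energy of -3.7 kcal/mol. In electronic energy the step is therefore downhill, not uphill.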